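`CC[N+:6](=[CH2:9])[O-:7].CO/[CH:3]=[CH:1]/C`

Five atoms make up the ring in which the bonds change in this case: C9, N6 and O7 on one partner, C1 and C3 on the other. The reaction as drawn is `CC[N+:6](=[CH2:9])[O-:7].CO/[CH:3]=[CH:1]/C>>CC[N:6]1[CH2:9][C@@H:1](C)[C@H:3](OC)[O:7]1`. The step drawn here, read from left to right, is a 1,3-dipolar cycloaddition of a nitrone to an alkene.

On the left, `[CH2:9]=[N+:6]([O-:7])CC` carries a methylene end, C9, joined by a double bond to N6; N6 bears the ethyl group and O7, with a formal positive charge on N6 and a formal negative charge on O7. Its partner `C/[CH:1]=[CH:3]/OC` has a double bond between C1 and C3, with the methyl group on C1 and the methoxy group on C3, and the drawing sets these two groups trans across it. The product `CC[N:6]1[CH2:9][C@@H:1](C)[C@H:3](OC)[O:7]1` is a five-membered ring that runs N6, C9, C1, C3, O7 and back to N6. Two bonds must form to close it: C9-C1 and O7-C3. C9-N6 drops to a single bond, and C1-C3 drops to a single bond. The ethyl group stays on N6, the methyl group on C1 and the methoxy group on C3. The transition state of this path is endo, with methyl as the reference group.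

The drawing says which atoms end up joined; it leaves open how the path runs. By bond order is meant the Wiberg bond order in the IAO basis. Where on the path does the transition state lie? The transition state lies at 39% of the stretch of the path in which the bonds change. How far has the bonding changed at that saddle point? The two forming bonds have made 35% of their change in bond order at the transition state, on average: by that measure (under 40% early, over 60% late) it is early; where it lies on the way, in per cent of the stretch, is another measure.

Unless something else is named, an energy here is an electronic energy at B3LYP-D3(BJ)/def2-SVP in the gas phase and a barrier is counted from the complex of the two partners. How high is the barrier? The calculation gives a barrier of 13.1 kcal/mol at B3LYP-D3(BJ)/def2-SVP in the gas phase, in electronic energy, above the complex of the two partners. Beside it stands a barrier of 16.4 kcal/mol at ωB97M-V/def2-TZVP//B3LYP-D3(BJ)/def2-SVP in the gas phase, in electronic energy, above the complex of the two partners. The path has a single stage.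

What separates C9 from C1 and O7 from C3 at this saddle point? 39% into the stretch of the path in which the bonds change, the electronic energy at B3LYP-D3(BJ)/def2-SVP in the gas phase stands at 13.1 kcal/mol above the complex of the two partners; C9-C1 is 2.09 Å long (bond order 0.43), O7-C3 is 2.24 Å long (0.28). The same pairs of atoms, C9 with C1 and O7 with C3, come up again along the path: 50% into that stretch the energy stands at 10.9 kcal/mol; C9-C1 is 1.93 Å long (bond order 0.62), O7-C3 is 2.15 Å long (0.39). C9-C1 and O7-C3 are the bonds to read once more: 100% into that stretch the energy stands at -21.3 kcal/mol; C9-C1 is 1.55 Å long (bond order 0.97), O7-C3 is 1.51 Å long (0.88).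

The point at 100% of that stretch is not the path's end: its energy stands 5.4 kcal/mol above the minimum at the product end of the path. The calculation assigns the step a -26.7 kcal/mol reaction energy at B3LYP-D3(BJ)/def2-SVP in the gas phase, in electronic energy, between the minima at the two ends of the path.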